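`C/[CH:2]=[CH:4]/[CH:1]=[CH:6]/Cl.FC[CH:9]=[O:3]`

Both reactions start from the same diene, `C/[CH:2]=[CH:4]/[CH:1]=[CH:6]/Cl`, and both join it to an aldehyde. In each, C2 of the diene, the carbon with the methyl group, bonds to the carbonyl carbon C9, and C6, the carbon with the chlorine, bonds to the carbonyl oxygen O3. Two bonds form, C2-C9 and C6-O3, and a ring of six atoms closes. In the drawn product C9-O3, C2-C4 and C1-C6 are single bonds, and C4-C1 is the double bond.

What differs between the two? In both aldehydes C9 carries a methylene carbon, and that carbon holds the varied group: a fluorine in the fluoro member and a 4-bromophenyl ring in the other. The fluoro member runs as `C/[CH:2]=[CH:4]/[CH:1]=[CH:6]/Cl.FC[CH:9]=[O:3]>>C[C@@H:2]1[CH:4]=[CH:1][C@H:6](Cl)[O:3][C@H:9]1CF`, and the 4-bromophenyl member runs as `C/[CH:2]=[CH:4]/[CH:1]=[CH:6]/Cl.Brc1ccc(C[CH:9]=[O:3])cc1>>C[C@H:2]1[CH:4]=[CH:1][C@@H:6](Cl)[O:3][C@@H:9]1Cc1ccc(Br)cc1`. The group stands on the atom next to C9, and C9 gains a bond. Does a change at that spot reach the barrier? Does it reach C2-C9, or C6-O3, or the end of the step?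

The barrier comes to be settled first. Unless something else is named, barriers are counted from the separated molecules and given in electronic energy, in the gas phase, at ωB97M-V/def2-TZVP//B3LYP-D3(BJ)/def2-SVP. In the calculation, from the fluoro member to the 4-bromophenyl member the barrier in electronic energy above the separated molecules at ωB97M-V/def2-TZVP//B3LYP-D3(BJ)/def2-SVP in the gas phase goes down by 2.0 kcal/mol, from 25.7 kcal/mol to 23.7 kcal/mol.

What do the two transition states look like? In each member the reacting atoms form a ring of six atoms, and each is exo. The charges are IAO charges and the bond orders are of Wiberg's kind, in the IAO basis, at B3LYP-D3(BJ)/def2-SVP. The changed group stands nearest to C9, and the bond at C9 is the one to ask about now: how far has C2-C9 come in each member? Then the other new bond: how far has C6-O3 come, and what charges sit on the atoms of these two bonds? Side by side, the two members are about the same in the share of its change in bond order that C2-C9 has made, the share of its change in bond order that C6-O3 has made, the charge on C2, the charge on C6, the charge on C9 and the charge on O3, all at the transition state.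

Within the 4-bromophenyl member, which of the two new bonds has come further? In the optimised structure, at the transition state of the 4-bromophenyl member, C6-O3 is less advanced than C2-C9.

Where on the path from the separate molecules to the ring does the saddle point stand? Along the computed path, the transition state is central in both members.

Where does each step end? The fluoro member ends at `C[C@@H]1C=C[C@H](Cl)O[C@H]1CF`, and the 4-bromophenyl member ends at `C[C@H]1C=C[C@@H](Cl)O[C@@H]1Cc1ccc(Br)cc1`. Each of these rings holds five carbons and one oxygen. For the two products, the reaction energy in electronic energy between the separate, relaxed molecules of the two sides at ωB97M-V/def2-TZVP//B3LYP-D3(BJ)/def2-SVP in the gas phase for the fluoro member, -33.3 kcal/mol, and that for the 4-bromophenyl member, -32.6 kcal/mol, are about the same.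

How far does the effect on the barrier hang on the method behind the energies? With the geometry's own method, the barrier in electronic energy above the separated molecules at B3LYP-D3(BJ)/def2-SVP in the gas phase for the 4-bromophenyl member, 18.0 kcal/mol, is lower than that for the fluoro member, 19.3 kcal/mol.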